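The frontier orbitals of the two molecules in `FC(F)[C:9]#[CH:1].C[B:7](C)[Cl:4]>>C[B:7](C)/[C:9](C(F)F)=[CH:1]\[Cl:4]` open the analysis, and partner A is `[CH:1]#[C:9]C(F)F`, which bears C1 and C9, and partner B is `C[B:7](C)[Cl:4]`, which bears Cl4 and B7. Partner A has the HOMO of partner A at -8.5 eV at B3LYP-D3(BJ)/def2-SVP and the LUMO of partner A at -0.1 eV at B3LYP-D3(BJ)/def2-SVP. Partner B has the HOMO of partner B at -7.8 eV at B3LYP-D3(BJ)/def2-SVP and the LUMO of partner B at -0.7 eV at B3LYP-D3(BJ)/def2-SVP. Which pairing of an occupied orbital on one partner with an empty orbital on the other lies closer in energy? Here the gap from the HOMO of partner A to the LUMO of partner B at B3LYP-D3(BJ)/def2-SVP, 7.8 eV, and the gap from the HOMO of partner B to the LUMO of partner A at B3LYP-D3(BJ)/def2-SVP, 7.7 eV, are about the same.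

As drawn, from left to right, this step is a haloboration of an alkyne, boron and the halogen adding to one side over four centres. The drawing demands three changes: C9-B7 forms, C1-Cl4 forms and B7-Cl4 breaks. C9 carries the difluoromethyl group and C1 a hydrogen, while B7 carries two methyl groups. C9-C1 is drawn triple in partner A and double in the product. How long are the three reacting bonds at the saddle point, and how far has each one come?

The optimised structure has 1.78 Å for C9-B7 and 2.44 Å for C1-Cl4 and 1.99 Å for B7-Cl4 at the transition state, and a single imaginary frequency of 282i cm-1 marks it as a saddle point. For the progress of each bond, by bond order is meant the Wiberg bond order in the IAO basis, by charge the IAO charge, at B3LYP-D3(BJ)/def2-SVP. In the calculation, C9-B7 has covered 55% of the way to its product bond order at the transition state, and C1-Cl4 has covered 23% of the way to its product bond order. Meanwhile, B7-Cl4 has covered 37% of the way to its product bond order. At the transition state, C9-B7 is further along than C1-Cl4. Across the alkyne unit stands C9-C1 with a bond order of 2.26 at the transition state. On average the three forming and breaking bonds stand at 38% of their change in bond order, and the transition state is early. The path has a single stage, and along the path C1-Cl4 and B7-Cl4 change together.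

Which partner passes charge to the other? Partner A has given up 0.21 e of charge at the transition state, and partner B has taken up 0.21 e of charge at the transition state. The alkyne carbon C1 pairs C1 with a charge of -0.15 e at the reactant end of the path with C1 with a charge of 0.02 e at the transition state.

How high is the barrier? For the energies, what follows is electronic energy at B3LYP-D3(BJ)/def2-TZVP on geometries from B3LYP-D3(BJ)/def2-SVP in the gas phase, with each barrier counted from the separated molecules, wherever nothing else is named. The calculation gives a 19.9 kcal/mol barrier at B3LYP-D3(BJ)/def2-TZVP//B3LYP-D3(BJ)/def2-SVP in the gas phase, in electronic energy, above the separated molecules. What does bending each partner into shape cost? Here the electronic distortion energy of partner A at B3LYP-D3(BJ)/def2-SVP in the gas phase, 11.8 kcal/mol, is smaller than that of partner B, 22.6 kcal/mol. Contact between the partners brings an electronic interaction energy of -18.9 kcal/mol between the two distorted partners at the transition state at B3LYP-D3(BJ)/def2-SVP in the gas phase. Where does the step end? The path closes with a -16.6 kcal/mol reaction energy at B3LYP-D3(BJ)/def2-TZVP//B3LYP-D3(BJ)/def2-SVP in the gas phase, in electronic energy, between the separate, relaxed molecules of the two sides.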